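The question is which bonds this step makes and loses, at which atoms, and what reaction energy goes with it. On the left, `Cl[C:6]#[N+:7][O-:1]` is a nitrile oxide with a chlorine atom on C6, and `CO[C@H](C)[CH:2]=[O:8]` is an aldehyde whose carbonyl carbon C2 stands next to a stereocentre bearing a methoxy group and a methyl group. On the right, `CO[C@H](C)[C@@H:2]1[O:1][N:7]=[C:6](Cl)[O:8]1` is a single molecule holding a ring of five atoms.

The step drawn here, read from left to right, is a 1,3-dipolar cycloaddition of a nitrile oxide to a carbonyl group.

In the nitrile oxide, C6 is drawn triple-bonded to N7, with a positive formal charge on N7 and a negative one on O1. In the aldehyde, C2 and O8 share a double bond. Two bonds form. C6-O8 joins the carbon end of the nitrile oxide to the carbonyl oxygen, and O1-C2 joins its oxygen end to the carbonyl carbon. C6-N7 drops to a double bond, and O8-C2 drops to a single bond. The product is drawn with no formal charges. Its ring runs from O1 through N7, C6 and O8 to C2. C2 is a new stereocentre, drawn with a defined configuration, and it is bonded directly to the stereocentre that came with the aldehyde.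

The class is one in which two molecules become one; energies, geometries and harmonic frequencies alike come from B3LYP-D3(BJ)/def2-SVP, gas phase; both reaction energies are taken between the separate, relaxed molecules of the two sides, the reactant side's energy being taken off the product side's; free energies are for ideal gases at 298.15 K, each species at 1 atm; the entropy term of a correction is minus that temperature times the change of entropy, so a loss of entropy gives it a plus sign. For this step the calculation gives a reaction energy of -41.8 kcal/mol in electronic energy and of -23.1 kcal/mol in free energy: its correction is +18.7 kcal/mol. Two molecules end as one, so free motion has turned into vibration: the entropy term alone comes to +16.3 kcal/mol; the rest of the correction, +2.4 kcal/mol, is zero-point energy and thermal enthalpy. Leaving the class aside and counting all 30,148 computed steps in which two molecules become one, none larger than 28 non-hydrogen atoms, the middle one of the corrections is +18.1 kcal/mol; four in five stay between +16.0 kcal/mol and +19.8 kcal/mol; for a similar step of a class not counted here the rule by the count of molecules says: add 18.1 kcal/mol to its electronic reaction energy; margin 2.1 kcal/mol. That count is mostly of cycloadditions, though, and a whole class of any kind can lie outside its margin, often at about 15 kcal/mol. For the 75 steps counted in this class alone the correction has a median of +17.4 kcal/mol and spans +16.2 kcal/mol to +18.4 kcal/mol in four cases of five; the step told here stands over that range. The class's own rule puts the reaction energy in free energy of a further step of the class at its electronic reaction energy plus 17.4 kcal/mol, margin 1.2 kcal/mol (that range's widest reach from the median: at least four in five of the counted corrections are inside that margin); such a margin covers the correction alone and says nothing of how accurate either reaction energy is. On this step the rule by the count of molecules gives -23.7 kcal/mol against -23.1 kcal/mol computed: 0.6 kcal/mol apart, inside the count's margin of 2.1 kcal/mol. With the class's median instead, -41.8 kcal/mol plus 17.4 kcal/mol makes -24.4 kcal/mol, 1.3 kcal/mol away from the computed -23.1 kcal/mol, outside the class's margin of 1.2 kcal/mol; the nearer estimate is the one by the count of molecules. On the same geometries the more reliable ωB97M-V/def2-TZVP gives this step an electronic reaction energy of -49.7 kcal/mol.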